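`[H]/[N:8]=[CH:7]\C.O[C:6](O)=[O:5]`

Four atoms make up the ring in which the bonds change at the saddle point: C7 and N8 of the imine `[H]/[N:8]=[CH:7]\C`, and C6 and O5 of the carbon-oxygen double bond in carbonic acid `[O:5]=[C:6](O)O`. Around that ring, C7 joins C6 and N8 joins O5, so two new bonds form, one between carbon and carbon and one between nitrogen and oxygen. C7-N8 drops to a single bond, and C6-O5 drops to a single bond. The hydrogen on N8 stays where it is, and the two hydroxyl groups stay on C6. The methyl group stays on C7. Every atom of both molecules ends up in the product, `CC1NOC1(O)O`.

Before I quote a barrier for a step like this, I want to know which level stands behind it. Here the saddle point and the minima on both sides were optimised at B3LYP-D3(BJ)/def2-SVP, and every other level is a single point on those same structures. That leaves three plain questions. What does the dispersion term do to the barrier? How much does the number differ from one level to the next, and in which direction? And how high is the barrier at each level?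

Unless something else is named, an energy here is an electronic energy at B3LYP-D3(BJ)/def2-SVP in the gas phase, and a barrier is counted from the separated molecules.

Start with the dispersion term: at B3LYP-D3(BJ)/def2-SVP, in electronic energy, the D3(BJ) dispersion term lowers the barrier, counted from the separated molecules, by 4.5 kcal/mol. Now the single points. In electronic energy in the gas phase, the change from B3LYP-D3(BJ)/def2-SVP to M06-2X/def2-TZVP//B3LYP-D3(BJ)/def2-SVP raises the barrier, counted from the separated molecules, by 7.5 kcal/mol. For the remaining single point, in electronic energy in the gas phase, the change from B3LYP-D3(BJ)/def2-SVP to ωB97M-V/def2-TZVP//B3LYP-D3(BJ)/def2-SVP raises the barrier, counted from the separated molecules, by 4.2 kcal/mol.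

That covers the differences, and the heights themselves come next, level by level. With the saddle point and the minima on both sides kept as optimised at B3LYP-D3(BJ)/def2-SVP, the barrier in electronic energy above the separated molecules in the gas phase comes to 87.7 kcal/mol at B3LYP-D3(BJ)/def2-SVP, 92.2 kcal/mol at B3LYP/def2-SVP, 95.2 kcal/mol at M06-2X/def2-TZVP and 91.9 kcal/mol at ωB97M-V/def2-TZVP.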